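Which way round does `C#[N+][NH-]` add to `CC(C)=COC(F)(F)F`, and how do I reason that through from the structures?

Let us begin with what the two paths share. Both start from the same pair of molecules, which with their atom labels are `[CH:1]#[N+:4][NH-:3]` and `C[C:8](C)=[CH:7]OC(F)(F)F`. In the nitrogen-containing molecule, a chain runs from C1, which carries one hydrogen, through N4, which bears the positive formal charge, to N3, which carries one hydrogen and the negative formal charge. In the other molecule, C7 and C8 are joined by a double bond. C8 carries two methyl groups, and C7 carries one hydrogen and the trifluoromethoxy group. Each end of the chain has to bond to one carbon of that double bond, and a ring of five atoms closes. On either path, C7-C8 drops to a single bond, and C1-N4 is drawn triple in the reactant and double in the product.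

The fork lies in which end of the chain meets which carbon. One way runs `[CH:1]#[N+:4][NH-:3].C[C:8](C)=[CH:7]OC(F)(F)F>>C[C:8]1(C)[NH:3][N:4]=[CH:1][C@H:7]1OC(F)(F)F`. This is the methyl-bearing carbon at nitrogen path: C1-C7 forms and N3-C8 forms, and the carbon with the two methyl groups ends up bonded to nitrogen. The other way runs `[CH:1]#[N+:4][NH-:3].C[C:8](C)=[CH:7]OC(F)(F)F>>C[C:8]1(C)[CH:1]=[N:4][NH:3][C@@H:7]1OC(F)(F)F`. This is the methyl-bearing carbon at carbon path: C1-C8 forms and N3-C7 forms, and the carbon with the two methyl groups ends up bonded to C1.

That leaves three things open. What do the two transition states look like? How high is the barrier on each path? And how do the two products compare in energy?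

Take the transition states. On each path the reacting atoms form a ring of five atoms. To describe how far such a structure has come, we need a yardstick. By bond order is meant the Wiberg bond order in the IAO basis, by charge the IAO charge, at B3LYP-D3(BJ)/def2-SVP. In the calculation, the transition state is early in both paths. Set side by side, the two paths are about the same in the mean share of their change in bond order that the two forming bonds have made, the charge on C1 and the synchronicity, all at the transition state.

Now the heights. Unless something else is named, barriers are counted from the separated molecules and given in electronic energy, in the gas phase, at ωB97M-V/def2-TZVP//B3LYP-D3(BJ)/def2-SVP. Putting the question to the two saddle points, we find that the barrier in electronic energy above the separated molecules at ωB97M-V/def2-TZVP//B3LYP-D3(BJ)/def2-SVP in the gas phase on the methyl-bearing carbon at nitrogen path, 11.2 kcal/mol, and that on the methyl-bearing carbon at carbon path, 12.0 kcal/mol, are about the same. The barrier in electronic energy above the separated molecules at ωB97M-V/def2-TZVP//B3LYP-D3(BJ)/def2-SVP in the gas phase of the methyl-bearing carbon at carbon path and that of the methyl-bearing carbon at nitrogen path lie 0.8 kcal/mol apart, which counts as about the same. For the verdict, the methyl-bearing carbon at nitrogen path and the methyl-bearing carbon at carbon path lie too close to name a winner.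

What, then, differs between the two saddle points? Look at the atoms that receive the new bonds. N3 carries the negative formal charge in the drawing. In the computed structures, the charge on N3 at the transition state of the methyl-bearing carbon at nitrogen path, -0.38 e, is more negative than that at the transition state of the methyl-bearing carbon at carbon path, -0.35 e. The two carbons of the former double bond come next. The methyl-bearing carbon at nitrogen path shows a charge of -0.01 e on C7 at the transition state of the methyl-bearing carbon at nitrogen path and a charge of 0.05 e on C8. The methyl-bearing carbon at carbon path shows a charge of 0.01 e on C8 at the transition state of the methyl-bearing carbon at carbon path and a charge of 0.01 e on C7.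

Now the products, `C[C:8]1(C)[NH:3][N:4]=[CH:1][C@H:7]1OC(F)(F)F` and `C[C:8]1(C)[CH:1]=[N:4][NH:3][C@@H:7]1OC(F)(F)F`. In the first of these, N3 is bonded to the carbon with the two methyl groups. In the second, N3 is bonded to the carbon with the trifluoromethoxy group. The calculation compares them directly: the reaction energy in electronic energy between the separate, relaxed molecules of the two sides at ωB97M-V/def2-TZVP//B3LYP-D3(BJ)/def2-SVP in the gas phase on the methyl-bearing carbon at nitrogen path, -67.1 kcal/mol, is higher than that on the methyl-bearing carbon at carbon path, -70.9 kcal/mol.

One further look at the barriers completes the answer: the barrier in electronic energy above the separated molecules at B3LYP-D3(BJ)/def2-SVP in the gas phase on the methyl-bearing carbon at nitrogen path, 7.9 kcal/mol, and that on the methyl-bearing carbon at carbon path, 8.6 kcal/mol, are about the same.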